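How high is the barrier for this step? I start at the drawing: `[CuH:1]<-1<-2(<-[P](C)(C)c3ccccc3[P]2(C)C)<-[CH:4](CONC(=O)CN2C(=O)S/C(=C\c3ccccc3)C2=O)=[CH2:2]1>>[Cu:1]<-1(<-[P](c2ccccc2[P]1(C)C)(C)C)[CH2:2][CH2:4]CONC(CN1C(=O)/C(SC1=O)=C/c1ccccc1)=O`. The drawing shows an insertion of an alkene into a copper-hydrogen bond that leaves copper on the end carbon. I read the metal before anything else. At the start Cu1 bears bis(dimethylphosphino)benzene. Both phosphorus atoms of that ligand are bonded to Cu1, and each one also carries methyl groups and a carbon of the benzene ring. H1 sits on Cu1 as a hydride. The alkene C4-C2 is held side-on by Cu1. C2 is a bare methylene at the terminus of the alkene. C4 carries one hydrogen and a chain that ends in a ring of sulfur, nitrogen and carbon, and that ring bears a benzylidene group. The chain looks the same on both sides of the step, and I set it aside for now. Now I look for what moves. In the drawing C4-H1 forms, and Cu1-H1 and Cu1-C4 break. The ligand stays on Cu1 from start to end, and Cu1-C2 survives as the one metal-carbon bond. C4 ends as a methylene inside the chain. The drawing leaves me with questions. Which way round does the alkene add? The drawing set the direction of addition, the calculation did not choose it, and the direction that puts Cu1 on C4 is not told here. Does some other site in the chain compete for the hydride? No other reactive group of the molecule was examined. Which spin state do I assign to this copper complex? The complex was computed as a singlet at all three points. I note what stands behind my figures. The energies and coordinates were obtained with a neural network potential named OrbMol v2; the potential was trained to reproduce ωB97M-V/def2-TZVPD, and geometries and energies carry a correction from a small network, which learned at that level from related steps but from none that leave copper on the end carbon. I begin the shape with the hydride. Cu1-H1 is 1.59 Å in the first minimum and 1.61 Å in the transition state. I turn to the alkene and its hold on the metal. In the first minimum Cu1-C4 is 2.14 Å, at the transition state 2.08 Å. I look inside the alkene too. In the first minimum C4-C2 is 1.36 Å, at the saddle point 1.42 Å. Then I check the new contact. C4-H1 is 1.65 Å at the saddle point. I stop the geometry there. Bond lengths at the end are not given, as too few were checked. The energies come last. The scale is gas-phase electronic energy, from the first minimum. The step climbs to a saddle point 9.7 kcal/mol above the start. The barrier belongs to a single starting conformer. I go on over the top. The second minimum sits 19.1 kcal/mol below the first. From there the complex faces a barrier that comes to 28.8 kcal/mol for the way back. I keep one caveat in mind. The electronic energies contain no zero-point energy, while a hydrogen moves in this step. I also mark where my view of the cycle stops, with this step alone in hand. The remaining steps of the cycle were not calculated.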